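`Br[c:1]1[cH:2][cH:6]o[cH:9]1.CC(=O)/[CH:5]=[CH:4]/Cl`

Notes to self on the six reacting atoms: C1, C2, C6, C5, C4 and C9 make up the ring in which the bonds change at the saddle point, and the shape there is exo with the enone s-cis. The full step is `Br[c:1]1[cH:2][cH:6]o[cH:9]1.CC(=O)/[CH:5]=[CH:4]/Cl>>CC(=O)[C@@H:5]1[C@@H:6]2O[C@@H:9]([C:1](Br)=[CH:2]2)[C@H:4]1Cl`.

Reading the drawn structures: the bromofuran `Br[c:1]1[cH:2][cH:6]o[cH:9]1` supplies C6, C2, C1 and C9, with bromine on C1 and the ring oxygen bridging C6 and C9. The chloro enone `CC(=O)/[CH:5]=[CH:4]/Cl` supplies C5, which carries the acetyl group, and C4, which carries chlorine. C6-C5 forms and C9-C4 forms. C6-C2 drops to a single bond, and C1-C9 drops to a single bond too. C2-C1 rises to a double bond. C5-C4 drops to a single bond. The result is the oxygen-bridged bicycle `CC(=O)[C@H]1[C@H](Cl)[C@H]2O[C@@H]1C=C2Br`.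

The saddle point and the minima on both sides were optimised at B3LYP-D3(BJ)/def2-SVP; every other level is a single point on those structures. Convention for these notes: what follows is electronic energy at B3LYP-D3(BJ)/def2-SVP in the gas phase wherever nothing else is named, with each barrier counted from the separated molecules.

Open questions. How high is the barrier at the level of the geometries? What does each other level do to that number? What does the dispersion term contribute?

Shifts come ahead of the absolute values, starting with the dispersion term: at B3LYP-D3(BJ)/def2-SVP, in electronic energy, the D3(BJ) dispersion term lowers the barrier, counted from the separated molecules, by 10.2 kcal/mol. Next, the level with the other small basis set: set against B3LYP-D3(BJ)/def2-SVP, B3LYP/6-31G(d)//B3LYP-D3(BJ)/def2-SVP raises the barrier, counted from the separated molecules, by 9.8 kcal/mol, both in electronic energy in the gas phase (this shift includes the effect of dropping the dispersion correction). Then the triple-zeta single point: set against B3LYP-D3(BJ)/def2-SVP, B3LYP-D3(BJ)/def2-TZVP//B3LYP-D3(BJ)/def2-SVP raises the barrier, counted from the separated molecules, by 3.8 kcal/mol, both in electronic energy in the gas phase. Changing the functional while keeping the basis set of the geometries: set against B3LYP-D3(BJ)/def2-SVP, PBE0-D3(BJ)/def2-SVP//B3LYP-D3(BJ)/def2-SVP lowers the barrier, counted from the separated molecules, by 3.3 kcal/mol, both in electronic energy in the gas phase. Changing both: set against B3LYP-D3(BJ)/def2-SVP, PBE0-D3(BJ)/def2-TZVP//B3LYP-D3(BJ)/def2-SVP moves the barrier, counted from the separated molecules, by 0.2 kcal/mol, which counts as about the same, both in electronic energy in the gas phase.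

Now the barriers themselves for this one saddle point: keeping the structures of the saddle point and of the minima on both sides as B3LYP-D3(BJ)/def2-SVP gave them, the barrier in electronic energy above the separated molecules in the gas phase is 16.0 kcal/mol at B3LYP-D3(BJ)/def2-SVP, 25.9 kcal/mol at B3LYP/6-31G(d), 26.3 kcal/mol at B3LYP/def2-SVP, 19.8 kcal/mol at B3LYP-D3(BJ)/def2-TZVP, 12.7 kcal/mol at PBE0-D3(BJ)/def2-SVP and 15.9 kcal/mol at PBE0-D3(BJ)/def2-TZVP.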